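Two bonds to make in `C[N:8]=[N+:9]=[N-:1].COc1cccc([C:5]#[CH:3])c1>>COc1cccc(-[c:5]2[n:8](C)[n:9][n:1][cH:3]2)c1`: N8-C5 and N1-C3. N8 is the azide nitrogen that carries the methyl group, N1 is the terminal nitrogen, C5 is the alkyne carbon on the benzene ring, and C3 is the alkyne carbon with the hydrogen. As drawn, none of the old bonds breaks. C5-C3 is a triple bond in the alkyne and a ring bond in the product; N8-N9 and N9-N1 are double bonds in the azide and ring bonds in the product. The product has a five-membered ring of C5, N8, N9, N1 and C3, with the methyl group on N8 and the methoxy-bearing benzene ring on C5.

The step drawn here, read from left to right, is a 1,3-dipolar cycloaddition of an azide to an alkyne.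

At the saddle point the reacting atoms form a ring of five atoms. That saddle point and the minima on both sides were optimised at B3LYP-D3(BJ)/def2-SVP in gas phase, and every other level here is a single point on those structures. Open questions for later me: how high is the barrier, what is the reaction energy, and how far does each number differ from level to level?

Energies are given in electronic energy at B3LYP-D3(BJ)/def2-SVP in the gas phase and a barrier is counted from the separated molecules, unless something else is named. The reference value for the barrier is a 13.2 kcal/mol barrier at B3LYP-D3(BJ)/def2-SVP in the gas phase, in electronic energy, above the separated molecules. For the whole step, the calculation has a -74.4 kcal/mol reaction energy at B3LYP-D3(BJ)/def2-SVP in the gas phase, in electronic energy, between the separate, relaxed molecules of the two sides.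

Start with the level that keeps the basis set of the geometry's own level. Here the saddle point comes with a 12.8 kcal/mol barrier at PBE0-D3(BJ)/def2-SVP//B3LYP-D3(BJ)/def2-SVP in the gas phase, in electronic energy, above the separated molecules. The two sides of the step are separated by a -83.9 kcal/mol reaction energy at PBE0-D3(BJ)/def2-SVP//B3LYP-D3(BJ)/def2-SVP in the gas phase, in electronic energy, between the separate, relaxed molecules of the two sides. In electronic energy in the gas phase, the change from B3LYP-D3(BJ)/def2-SVP to PBE0-D3(BJ)/def2-SVP//B3LYP-D3(BJ)/def2-SVP moves the barrier, counted from the separated molecules, by 0.4 kcal/mol: the two values count as about the same.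

Now a different functional name and a different basis set, both at once. The saddle point carries an 18.6 kcal/mol barrier at B3LYP/6-31G(d)//B3LYP-D3(BJ)/def2-SVP in the gas phase, in electronic energy, above the separated molecules. Reactants and product are separated by a -69.2 kcal/mol reaction energy at B3LYP/6-31G(d)//B3LYP-D3(BJ)/def2-SVP in the gas phase, in electronic energy, between the separate, relaxed molecules of the two sides. In electronic energy in the gas phase, the change from B3LYP-D3(BJ)/def2-SVP to B3LYP/6-31G(d)//B3LYP-D3(BJ)/def2-SVP raises the barrier, counted from the separated molecules, by 5.4 kcal/mol.

What about the two levels that share a triple-zeta basis set? One of them puts the saddle point at a 21.4 kcal/mol barrier at M06-2X/def2-TZVP//B3LYP-D3(BJ)/def2-SVP in the gas phase, in electronic energy, above the separated molecules. The same level assigns the step a -71.6 kcal/mol reaction energy at M06-2X/def2-TZVP//B3LYP-D3(BJ)/def2-SVP in the gas phase, in electronic energy, between the separate, relaxed molecules of the two sides. In electronic energy in the gas phase, the change from B3LYP-D3(BJ)/def2-SVP to M06-2X/def2-TZVP//B3LYP-D3(BJ)/def2-SVP raises the barrier, counted from the separated molecules, by 8.2 kcal/mol.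

Its partner on that basis set has an 18.7 kcal/mol barrier at ωB97M-V/def2-TZVP//B3LYP-D3(BJ)/def2-SVP in the gas phase, in electronic energy, above the separated molecules. For the step as drawn, it has a -74.9 kcal/mol reaction energy at ωB97M-V/def2-TZVP//B3LYP-D3(BJ)/def2-SVP in the gas phase, in electronic energy, between the separate, relaxed molecules of the two sides. In electronic energy in the gas phase, the change from B3LYP-D3(BJ)/def2-SVP to ωB97M-V/def2-TZVP//B3LYP-D3(BJ)/def2-SVP raises the barrier, counted from the separated molecules, by 5.5 kcal/mol.

One basis set remains, the one with diffuse and polarisation functions in its name. The saddle point there has an 18.4 kcal/mol barrier at ωB97X-D/6-311+G(d,p)//B3LYP-D3(BJ)/def2-SVP in the gas phase, in electronic energy, above the separated molecules. The step itself comes with a -76.1 kcal/mol reaction energy at ωB97X-D/6-311+G(d,p)//B3LYP-D3(BJ)/def2-SVP in the gas phase, in electronic energy, between the separate, relaxed molecules of the two sides. In electronic energy in the gas phase, the change from B3LYP-D3(BJ)/def2-SVP to ωB97X-D/6-311+G(d,p)//B3LYP-D3(BJ)/def2-SVP raises the barrier, counted from the separated molecules, by 5.2 kcal/mol.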